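`C1CC1[C:1]([CH:3]=[CH2:4])=[CH2:6].O=C[C:8](F)=[CH2:5]`

We begin with the ring of atoms in which the bonds change, six of them at the saddle point, C4, C3, C1, C6, C8 and C5, and we put the step on the board: `C1CC1[C:1]([CH:3]=[CH2:4])=[CH2:6].O=C[C:8](F)=[CH2:5]>>O=C[C@:8]1(F)[CH2:6][C:1](C2CC2)=[CH:3][CH2:4][CH2:5]1`. As drawn, from left to right, this step is a Diels-Alder reaction.

Let us read the two sides against each other. C1 carries the cyclopropyl ring, and C8 carries the fluorine and the formyl group. C4-C5 forms and C6-C8 forms, and these two new bonds tie the two molecules into one ring. C3-C1 rises to a double bond. C4-C3 drops to a single bond, C1-C6 drops to a single bond, and C5-C8 drops to a single bond.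

We locate this saddle point, endo and with the formyl C=O s-cis to the C5-C8 double bond, and the minima on both sides at B3LYP-D3(BJ)/def2-SVP; every other level is a single point on those geometries. So what do we want to ask of them? How high is the barrier over this ring, and how far does that number differ from one level to the next? What becomes of the reaction energy? For the energies, unless something else is named, an energy here is an electronic energy at B3LYP-D3(BJ)/def2-SVP in the gas phase and a barrier is counted from the separated molecules.

We take the shifts one functional after another, and one basis set after another. Set against B3LYP-D3(BJ)/def2-SVP, B3LYP/def2-SVP//B3LYP-D3(BJ)/def2-SVP raises the barrier, counted from the separated molecules, by 9.2 kcal/mol; both barriers are in electronic energy in the gas phase. On the next line of the board, set against B3LYP-D3(BJ)/def2-SVP, B3LYP-D3(BJ)/def2-TZVP//B3LYP-D3(BJ)/def2-SVP raises the barrier, counted from the separated molecules, by 4.2 kcal/mol; both barriers are in electronic energy in the gas phase. We turn now to another functional, and set against B3LYP-D3(BJ)/def2-SVP, M06-2X/6-31G(d)//B3LYP-D3(BJ)/def2-SVP raises the barrier, counted from the separated molecules, by 3.6 kcal/mol; both barriers are in electronic energy in the gas phase. The same functional with the other basis set comes next, and set against B3LYP-D3(BJ)/def2-SVP, M06-2X/def2-TZVP//B3LYP-D3(BJ)/def2-SVP raises the barrier, counted from the separated molecules, by 7.0 kcal/mol; both barriers are in electronic energy in the gas phase. One entry remains on our list, and set against B3LYP-D3(BJ)/def2-SVP, PBE0-D3(BJ)/def2-TZVP//B3LYP-D3(BJ)/def2-SVP raises the barrier, counted from the separated molecules, by 1.5 kcal/mol; both barriers are in electronic energy in the gas phase.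

Now we write up the barriers themselves, in the same order. Level after level on the same structures (the saddle point and the minima on both sides, from B3LYP-D3(BJ)/def2-SVP), the barrier in electronic energy above the separated molecules in the gas phase reads 7.8 kcal/mol at B3LYP-D3(BJ)/def2-SVP, 17.0 kcal/mol at B3LYP/def2-SVP, 12.0 kcal/mol at B3LYP-D3(BJ)/def2-TZVP, 11.4 kcal/mol at M06-2X/6-31G(d), 14.8 kcal/mol at M06-2X/def2-TZVP and 9.3 kcal/mol at PBE0-D3(BJ)/def2-TZVP.

What remains is the other end of the step, the product against the two reactants. We write down a -48.6 kcal/mol reaction energy in electronic energy between the separate, relaxed molecules of the two sides at B3LYP-D3(BJ)/def2-SVP in the gas phase. Beside it goes a -42.0 kcal/mol reaction energy in electronic energy between the separate, relaxed molecules of the two sides at B3LYP/def2-SVP//B3LYP-D3(BJ)/def2-SVP in the gas phase. The next two lines carry a -41.8 kcal/mol reaction energy in electronic energy between the separate, relaxed molecules of the two sides at B3LYP-D3(BJ)/def2-TZVP//B3LYP-D3(BJ)/def2-SVP in the gas phase and a -54.1 kcal/mol reaction energy in electronic energy between the separate, relaxed molecules of the two sides at M06-2X/6-31G(d)//B3LYP-D3(BJ)/def2-SVP in the gas phase. Then come a -48.5 kcal/mol reaction energy in electronic energy between the separate, relaxed molecules of the two sides at M06-2X/def2-TZVP//B3LYP-D3(BJ)/def2-SVP in the gas phase and a -53.0 kcal/mol reaction energy in electronic energy between the separate, relaxed molecules of the two sides at PBE0-D3(BJ)/def2-TZVP//B3LYP-D3(BJ)/def2-SVP in the gas phase.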